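`CC[n:6]1[n:2][n:8][c:5](-c2ccccc2)[n:3]1`

Reading the drawings: both reactants have the same five-membered ring of four nitrogens and one carbon. The carbon, C5, carries a phenyl group in both. The one change sits on N6: an ethyl group in `CCn1nnc(-c2ccccc2)n1`, a 3-pyridyl group in `c1ccc(-c2nnn(-c3cccnc3)n2)cc1`. The step, labelled, for the ethyl member: `CC[n:6]1[n:2][n:8][c:5](-c2ccccc2)[n:3]1>>CC[N-:6][N+:3]#[C:5]c1ccccc1.[N:2]#[N:8]`. C5-N8 breaks and N6-N2 breaks in both members, and N2 leaves with N8 as dinitrogen. Note to self: N6 loses its bond to N2, and the varied group sits directly on that atom, a reacting atom, not next to one. In the drawn products N6 carries a formal negative charge and N3 a formal positive one, with the varied group still on N6.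

The forecaster reasoned that N6 would take on negative charge as N6-N2 stretched. The forecaster reasoned that a 3-pyridyl group would spread that charge into its pi system, while an ethyl group would leave it on N6. The forecaster expected the 3-pyridyl member to have the lower barrier. It also guessed a figure for the gap between the two.

Energies now. Barriers are counted from the minimum at the reactant end of the path; unless something else is named they are given in electronic energy, in the gas phase, at ωB97M-V/def2-TZVP//B3LYP-D3(BJ)/def2-SVP. The blind forecast that the 3-pyridyl member would have the lower barrier holds: the barrier in electronic energy above the minimum at the reactant end of the path at ωB97M-V/def2-TZVP//B3LYP-D3(BJ)/def2-SVP in the gas phase for the 3-pyridyl member, 45.9 kcal/mol, is lower than that for the ethyl member, 52.0 kcal/mol. On the size of the gap, the blind forecast of 3.0 kcal/mol for the gap by which the 3-pyridyl member would lie below the other, both barriers taken in electronic energy above the minimum at the reactant end of the path at ωB97M-V/def2-TZVP//B3LYP-D3(BJ)/def2-SVP in the gas phase, came out 3.1 kcal/mol too small. For the change of group on N6 itself, the barrier in electronic energy above the minimum at the reactant end of the path at ωB97M-V/def2-TZVP//B3LYP-D3(BJ)/def2-SVP in the gas phase of the ethyl member lies 6.1 kcal/mol above that of the 3-pyridyl member.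

Now the two saddle points, one bond at a time. The group sits on N6. The bond to ask about next is N6-N2, the one that N6 loses. N6-N2 at the transition state of the ethyl member, 2.15 Å, is shorter than that bond at the transition state of the 3-pyridyl member, 2.22 Å. The other bond that breaks is C5-N8, and N6 is no part of it. C5-N8 at the transition state of the ethyl member, 1.83 Å, is longer than that bond at the transition state of the 3-pyridyl member, 1.79 Å. Placed on the path, the transition state is late in both members.

Charges next, atom by atom, keeping the two members side by side. By bond order is meant the Wiberg bond order in the IAO basis, by charge the IAO charge, at B3LYP-D3(BJ)/def2-SVP. Starting at N6, the charge on N6 at the transition state of the 3-pyridyl member, -0.17 e, and that at the transition state of the ethyl member, -0.18 e, are about the same. Its partner in the breaking bond is N2, and there the charge on N2 at the transition state of the ethyl member, -0.06 e, is more negative than that at the transition state of the 3-pyridyl member, -0.02 e. Moving along the ring to N8, the charge on N8 at the transition state of the 3-pyridyl member, -0.04 e, is more positive than that at the transition state of the ethyl member, -0.07 e. At C5, the atom with the phenyl group, the charge on C5 at the transition state of the ethyl member, 0.10 e, is more negative than that at the transition state of the 3-pyridyl member, 0.13 e.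

For where the step ends, the reaction energy in electronic energy between the minima at the two ends of the path at ωB97M-V/def2-TZVP//B3LYP-D3(BJ)/def2-SVP in the gas phase for the 3-pyridyl member, 19.6 kcal/mol, is lower than that for the ethyl member, 27.2 kcal/mol.

And the N6-N2 distance at the transition state, does it go along with the barrier in this pair?

In this pair the lower barrier in electronic energy above the minimum at the reactant end of the path at ωB97M-V/def2-TZVP//B3LYP-D3(BJ)/def2-SVP in the gas phase goes with the longer N6-N2 distance at the transition state.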